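Two new bonds have to be made in `CC(=O)[CH:4]=[N+:5]=[N-:3].C[C:9]#[C:2]C=O>>CC(=O)[C@@H:4]1[N:5]=[N:3][C:2](C=O)=[C:9]1C`: C4-C9 and N3-C2. Nothing drawn in the reactants breaks outright, yet C4-N5 drops to a single bond, and C9-C2, drawn as a triple bond on the left, is a double bond in the product. As drawn, from left to right, this step is a 1,3-dipolar cycloaddition of a diazo compound to an alkyne. On the diazo side, C4 carries the acetyl group and a hydrogen, and formal charges stand on N5 and N3. On the other partner, C9 carries the methyl group and C2 the formyl group. The new bonds therefore join C4 to the methyl-bearing carbon and N3 to the formyl-bearing carbon, and the product holds a five-membered ring of C4, N5, N3, C2 and C9, with no formal charges left. At the saddle point the reacting atoms form a ring of five atoms. That saddle point and the minima on both sides were optimised at B3LYP-D3(BJ)/def2-SVP, and every other level named here is a single point on those geometries.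

Two questions stay open. How high is the barrier at each level, and how large is the reaction energy? How far does each single-point level shift the barrier from the value at the level of the geometry?

Here the level is B3LYP-D3(BJ)/def2-SVP in the gas phase, energies are told in electronic energy and a barrier is measured from the separated molecules, save where something else is named. The calculation on the optimised structures arrives at a barrier that comes to 12.3 kcal/mol above the separated molecules, in electronic energy at B3LYP-D3(BJ)/def2-SVP in the gas phase. For the whole step it yields a reaction energy that comes to -49.8 kcal/mol between the separate, relaxed molecules of the two sides, in electronic energy at B3LYP-D3(BJ)/def2-SVP in the gas phase.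

The series of single points opens with M06-2X/6-31G(d). It assigns the step a barrier that comes to 14.1 kcal/mol above the separated molecules, in electronic energy at M06-2X/6-31G(d)//B3LYP-D3(BJ)/def2-SVP in the gas phase. The overall balance of the step is then a reaction energy that comes to -54.3 kcal/mol between the separate, relaxed molecules of the two sides, in electronic energy at M06-2X/6-31G(d)//B3LYP-D3(BJ)/def2-SVP in the gas phase. Going from B3LYP-D3(BJ)/def2-SVP to M06-2X/6-31G(d)//B3LYP-D3(BJ)/def2-SVP, in electronic energy in the gas phase, raises the barrier, counted from the separated molecules, by 1.8 kcal/mol.

The remaining single-point level is ωB97X-D/def2-TZVP. The step now carries a barrier that comes to 18.2 kcal/mol above the separated molecules, in electronic energy at ωB97X-D/def2-TZVP//B3LYP-D3(BJ)/def2-SVP in the gas phase. Its overall balance is a reaction energy that comes to -48.9 kcal/mol between the separate, relaxed molecules of the two sides, in electronic energy at ωB97X-D/def2-TZVP//B3LYP-D3(BJ)/def2-SVP in the gas phase. Going from B3LYP-D3(BJ)/def2-SVP to ωB97X-D/def2-TZVP//B3LYP-D3(BJ)/def2-SVP, in electronic energy in the gas phase, raises the barrier, counted from the separated molecules, by 5.9 kcal/mol.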